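What could the forecaster see, and what could it not? It saw the structures, the bonds that change, the level and the medium. It saw no number of the calculation. The reaction before it was this: `COC(=O)c1cccc([C:8]#[N+:4][S-:3])c1.C[CH:7]=[CH2:5]>>COC(=O)c1cccc([C:8]2=[N:4][S:3][C@H:7](C)[CH2:5]2)c1`. The step drawn here, read from left to right, is a 1,3-dipolar cycloaddition of a nitrile sulfide to an alkene. Partner A is `COC(=O)c1cccc([C:8]#[N+:4][S-:3])c1`, which bears S3, N4 and C8, and partner B is `[CH2:5]=[CH:7]C`, which bears C5 and C7.

What can be read off the drawing? In partner A, C8 carries the aryl ring with its ester group and is bonded to N4, and N4 is bonded to S3. Formally N4 is positive and S3 negative. In partner B, C5 and C7 share the double bond, and C7 carries the methyl group. Across the arrow, C8-C5 and S3-C7 form, C5-C7 drops to a single bond, and C8 and N4 are joined by a double bond in the product. The ring of the product has five members.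

What could be argued from that alone? The forecaster reasoned that the ester group would make C8 the more electrophilic end of the dipole. It reasoned that C5 should be the more nucleophilic carbon of partner B, and that the methyl group should help C7 carry partial positive character. On those terms C8-C5 should be the tighter contact at the transition state. The forecaster argued that S3-C7 should sit further out, since sulfur would form long bonds as a third-row atom. The forecaster reasoned that a reactive, high-energy dipole in a strongly exothermic step should have an easy passage. It concluded that the transition state should be early, with the partners still close to their original geometry.

Now each of these has to be tested. Does the path need more than a single passage? Along the path the bonds change in one stage. The transition state carries a single imaginary frequency of 330i cm-1. What moves in that mode? C8-C5 makes up 74% of the stretching of the two forming bonds in the imaginary mode, and S3-C7 makes up 26% of the stretching of the two forming bonds in the imaginary mode.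

How far apart are the reacting ends at that point? For the carbon-carbon contact the optimised structure has a C8-C5 distance of 2.25 Å at the transition state. The forecast of 2.20 Å for C8-C5 came out 0.05 Å too short, which counts as a hit. The sulfur contact comes next, with an S3-C7 distance of 2.81 Å. The forecast of 2.60 Å for S3-C7 came out 0.21 Å too short. Where do the two distances arrive? The path closes with a C8-C5 distance of 1.52 Å at the product end of the path and an S3-C7 distance of 1.87 Å.

What is at stake in energy? The level is ωB97M-V/def2-TZVP//B3LYP-D3(BJ)/def2-SVP in the gas phase and the energies are given in electronic energy, unless something else is named; a barrier is counted from the separated molecules. The overall change comes to a -53.9 kcal/mol reaction energy in electronic energy between the separate, relaxed molecules of the two sides at ωB97M-V/def2-TZVP//B3LYP-D3(BJ)/def2-SVP in the gas phase. And how high is the pass? The climb comes out as a 9.4 kcal/mol barrier in electronic energy above the separated molecules at ωB97M-V/def2-TZVP//B3LYP-D3(BJ)/def2-SVP in the gas phase. The blind forecast of 10.0 kcal/mol for the barrier in electronic energy above the separated molecules at ωB97M-V/def2-TZVP//B3LYP-D3(BJ)/def2-SVP in the gas phase came out 0.6 kcal/mol too high, which counts as a hit.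

Which pair of frontier orbitals lies closer? The gap from the HOMO of partner A to the LUMO of partner B at B3LYP-D3(BJ)/def2-SVP, 6.3 eV, is larger than the gap from the HOMO of partner B to the LUMO of partner A at B3LYP-D3(BJ)/def2-SVP, 4.8 eV. Has charge passed between the partners by the saddle point? The charges are IAO charges and the bond orders are of Wiberg's kind, in the IAO basis, at B3LYP-D3(BJ)/def2-SVP. The calculation assigns a net charge of -0.01 e on partner A at the transition state and a net charge of 0.01 e on partner B at the transition state.

One question remains: how far have the bonds themselves come? The two new bonds show a bond order of 0.28 for C8-C5 at the transition state and a bond order of 0.23 for S3-C7. The two bonds present from the start show a bond order of 2.12 for C8-N4 and a bond order of 1.66 for C5-C7. C8-C5 stands at 29% of its change in bond order, and S3-C7 stands at 24% of its change in bond order. The two forming bonds have made 26% of their change in bond order on average. The calculation also assigns a synchronicity of 0.91 at the transition state. The blind forecast that the transition state would be early holds: the saddle point is early.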